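`C[C:2]([CH:6]=[CH2:7])=[CH2:9].C[CH:5]=[S:4]>>C[C:2]1=[CH:6][CH2:7][C@@H:5](C)[S:4][CH2:9]1`

`C[C:2]([CH:6]=[CH2:7])=[CH2:9].c1ccc([CH:5]=[S:4])cc1>>C[C:2]1=[CH:6][CH2:7][C@H:5](c2ccccc2)[S:4][CH2:9]1`

The two reactions drawn here belong to one class: read from left to right, each is a hetero-Diels-Alder reaction of a diene with a thiocarbonyl compound.

The single change between the two structures is the group on C5 of the thiocarbonyl partner: a methyl group in the methyl member, a phenyl group in the phenyl member. Both members start from one diene, a chain of four carbons in which C9 is doubly bonded to C2 and C6 is doubly bonded to C7, with a single bond between C2 and C6 and a methyl group on C2. The partner has a carbon-sulfur double bond, C5-S4, and C5 also bears one hydrogen besides the varied group. In both reactions two bonds form: C7-C5, joining one end of the diene to the thiocarbonyl carbon, and C9-S4, joining the other end to sulfur. No bond breaks. C7-C6, C2-C9 and C5-S4 each drop to a single bond, and C6-C2 rises to a double bond. The varied group sits directly on C5, a reacting atom and one end of the new bond C7-C5. Each product is a six-membered ring of C2, C6, C7, C5, S4 and C9, with a double bond between C2 and C6, the methyl group on C2, and the varied group on the stereocentre C5.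

Both kinds of energy are computed on one set of geometries, optimised at B3LYP-D3(BJ)/def2-SVP, with the harmonic frequencies from there; every barrier below is computed at B3LYP-D3(BJ)/def2-SVP in the gas phase; a gap is called only where it is larger than 1.0 kcal/mol; the two barriers have the same kind of zero: the separated molecules; to get the zero-point-corrected energy, the harmonic vibrations' zero-point energy is added to the electronic energy.

In electronic energy the calculation gives 5.4 kcal/mol for the methyl member and 4.6 kcal/mol for the phenyl member, a gap of 0.8 kcal/mol: too close to call.

In the zero-point-corrected energy one finds a barrier of 6.9 kcal/mol for the methyl member and of 5.6 kcal/mol for the phenyl member: the phenyl member has the lower barrier, by 1.3 kcal/mol.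

The methyl member's barrier moves by +1.5 kcal/mol from electronic energy to the zero-point-corrected energy, the phenyl member's by +1.0 kcal/mol; the phenyl member's barrier less the methyl member's makes a gap of -0.8 kcal/mol before the change and of -1.3 kcal/mol after, a move of 0.5 kcal/mol.

With 80 pairs of 107 reactions of this class counted, the same change of the kind of energy moves a barrier by 1.3 kcal/mol in the median and a pair's gap by 0.1 kcal/mol, sizes without sign; eight of ten gaps move by 0.3 kcal/mol or less; of the 57 pairs with a called gap in electronic energy the order is the same in the zero-point-corrected energy for 57, the other way round for none and too close to call for none; this pair is among those counted.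

Turning to a further pair of the class, the gap in the zero-point-corrected energy is estimated as the gap in electronic energy, plus or minus 0.3 kcal/mol in eight cases of ten; the barriers themselves move at least twice as far: 1.3 kcal/mol in the median against 0.1 kcal/mol; what is counted is what the change of the kind of energy does to a pair's gap, not the error of the harmonic treatment.

Worked on this pair: a move of 0.5 kcal/mol, beyond the allowance of 0.3 kcal/mol; too close to call in electronic energy, the pair's order is called in the zero-point-corrected energy: the phenyl member has the lower barrier.

How often such an estimate holds was counted on some computed cases of the class; for further cases it may hold less often.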